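I start with what is drawn. The reactant is `COC(OC)[C@@H:3](C)/[CH:4]=[CH:2]\[CH:5]=[CH2:8]`. C3 carries four things: a methyl group, the carbon that bears the two methoxy groups, the hydrogen H3, and the alkene carbon C4. From C4 the chain runs on through C2 and C5 to the terminal methylene C8. Two double bonds are drawn, C4-C2 and C5-C8. The single bond C2-C5 links them.

Now the product, `COC(OC)/[C:3](C)=[CH:4]\[CH:2]=[CH:5]/[CH3:8]`. The former H3 sits on C8, which has become a methyl group. C3 has no hydrogen any more. I commit to the bookkeeping. H3-C3 breaks. H3-C8 forms. C3-C4 rises to a double bond. C4-C2 drops to a single bond. C2-C5 rises to a double bond. C5-C8 drops to a single bond. One hydrogen moves from one end of a chain of five carbons to the other end, and both double bonds move along by one position. The methyl group and the carbon with the two methoxy groups stay on C3 and now sit on a double bond.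

That settles which bonds change. What stays open is the energy. How high is the barrier for this hydrogen shift? What does the step give back? And by how much does the answer differ from one level to another?

I need a convention before any number: energies are given in electronic energy at B3LYP-D3(BJ)/def2-SVP in the gas phase, unless something else is named, and a barrier is counted from the reactant at its lowest located minimum. The saddle point and both minima were optimised at that level; every other level is a single point on those structures.

I take the geometry's own level to begin with. The calculation finds a barrier in electronic energy above the reactant at its lowest located minimum at B3LYP-D3(BJ)/def2-SVP in the gas phase that comes to 34.6 kcal/mol. For the two sides of the step it yields a -3.1 kcal/mol reaction energy in electronic energy between the separate, relaxed molecules of the two sides at B3LYP-D3(BJ)/def2-SVP in the gas phase.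

Next I keep the same name and change the basis set. Here I get a barrier in electronic energy above the reactant at its lowest located minimum at B3LYP-D3(BJ)/6-31G(d)//B3LYP-D3(BJ)/def2-SVP in the gas phase that comes to 35.6 kcal/mol. As a shift, going from B3LYP-D3(BJ)/def2-SVP to B3LYP-D3(BJ)/6-31G(d)//B3LYP-D3(BJ)/def2-SVP, in electronic energy in the gas phase, raises the barrier, counted from the reactant at its lowest located minimum, by 1.1 kcal/mol.

Then the level with that basis set and no dispersion term in its name. The computed result is a barrier in electronic energy above the reactant at its lowest located minimum at B3LYP/6-31G(d)//B3LYP-D3(BJ)/def2-SVP in the gas phase that comes to 37.5 kcal/mol. Against my starting level, going from B3LYP-D3(BJ)/def2-SVP to B3LYP/6-31G(d)//B3LYP-D3(BJ)/def2-SVP, in electronic energy in the gas phase, raises the barrier, counted from the reactant at its lowest located minimum, by 2.9 kcal/mol. The step itself comes with a -4.9 kcal/mol reaction energy in electronic energy between the separate, relaxed molecules of the two sides at B3LYP/6-31G(d)//B3LYP-D3(BJ)/def2-SVP in the gas phase.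

One level is left, with another name altogether. On the same structures it has a barrier in electronic energy above the reactant at its lowest located minimum at ωB97X-D/def2-TZVP//B3LYP-D3(BJ)/def2-SVP in the gas phase that comes to 38.6 kcal/mol. For the two sides I read a -2.4 kcal/mol reaction energy in electronic energy between the separate, relaxed molecules of the two sides at ωB97X-D/def2-TZVP//B3LYP-D3(BJ)/def2-SVP in the gas phase. As for the shift, going from B3LYP-D3(BJ)/def2-SVP to ωB97X-D/def2-TZVP//B3LYP-D3(BJ)/def2-SVP, in electronic energy in the gas phase, raises the barrier, counted from the reactant at its lowest located minimum, by 4.1 kcal/mol.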